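`[BH3-:6][NH3+:4].COC(OC)[CH:2]=[O:3]`

The forecaster thought of H6 as a hydride moving from boron to C2 and of H4 as a proton moving from nitrogen to O3. Let us draw what that thought starts from. The step drawn here, read from left to right, is a transfer of two hydrogens from an amine borane to a carbonyl group. On the board, partner A is `[BH3-:6][NH3+:4]`, which bears H4, N4, B6 and H6, and partner B is `COC([CH:2]=[O:3])OC`, which bears C2 and O3. We see H4 on N4 and H6 on B6, and B6 and N4 are bonded to each other. In partner B we see the carbonyl group with C2 and O3, and the carbon next to C2 carries two methoxy groups. Our list has H4-O3 and H6-C2 as the bonds that form and H4-N4 and B6-H6 as the bonds that break, and C2-O3 drops to a single bond.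

How high should the climb be? The forecaster reasoned that the two methoxy groups would draw electron density from C2 and ease the attack of H6. An aldehyde was thought to be an accessible carbonyl, so the forecaster expected a climb lower than for a ketone.

How long should the two bonds to H4 be at the saddle point? The forecaster argued that boron should release H6 readily once the carbonyl polarizes. It reasoned that H4 should move to O3 only as negative charge builds there. H4-N4 should stay close to its normal length at the saddle point, and H4-O3 should still be long.

And what should the saddle point look like? The forecaster judged the step clearly exothermic and concluded that the transition state should be early.

Now we turn to the calculation, and we fix our conventions: the level is ωB97M-V/def2-TZVP//B3LYP-D3(BJ)/def2-SVP in the gas phase and the energies are given in electronic energy, unless something else is named; a barrier is counted from the complex of the two partners. For the climb over the saddle point, the calculation gives a barrier of 12.3 kcal/mol in electronic energy above the complex of the two partners at ωB97M-V/def2-TZVP//B3LYP-D3(BJ)/def2-SVP in the gas phase. The blind forecast of 21.0 kcal/mol for the barrier in electronic energy above the complex of the two partners at ωB97M-V/def2-TZVP//B3LYP-D3(BJ)/def2-SVP in the gas phase came out 8.7 kcal/mol too high. The whole step comes with a reaction energy of -22.3 kcal/mol in electronic energy between the minima at the two ends of the path at ωB97M-V/def2-TZVP//B3LYP-D3(BJ)/def2-SVP in the gas phase.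

What does it cost to bend the two molecules into the shape of the saddle point? The electronic distortion energy of partner A at B3LYP-D3(BJ)/def2-SVP in the gas phase, 18.4 kcal/mol, is larger than that of partner B, 14.4 kcal/mol. Set beside these stands an electronic interaction energy of -39.5 kcal/mol between the two distorted partners at the transition state at B3LYP-D3(BJ)/def2-SVP in the gas phase.

Next we walk along the four bonds on our list, one hydrogen at a time. Take H4 at the nitrogen end. The optimised structures have H4-N4 measuring 1.02 Å at the reactant end of the path and H4-N4 measuring 1.13 Å at the transition state. The forecast of 1.12 Å for H4-N4 came out 0.01 Å too short, which counts as a hit. The oxygen end of that hydrogen's journey finishes at H4-O3 measuring 0.97 Å at the product end of the path, and the saddle point has H4-O3 measuring 1.40 Å at the transition state. The forecast of 1.52 Å for H4-O3 came out 0.12 Å too long.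

Now the other hydrogen. At the boron end we find B6-H6 measuring 1.23 Å at the reactant end of the path and B6-H6 measuring 1.37 Å at the transition state. On the carbon side the saddle point has H6-C2 measuring 1.39 Å, and the path ends with H6-C2 measuring 1.11 Å at the product end of the path.

One more convention goes on the board: charges are IAO charges and bond orders are Wiberg bond orders in the IAO basis, at B3LYP-D3(BJ)/def2-SVP. With that we can ask how far each bond has come. Between the partners, partner A has given up 0.28 e of charge at the transition state, and partner B has taken up 0.28 e of charge at the transition state. Read as plain bond orders, the bond order of B6-H6 at the transition state, 0.51, is smaller than that of H4-N4, 0.62, and the bond order of H6-C2 at the transition state, 0.42, is larger than that of H4-O3, 0.27. Around H4, H4-N4 has made 32% of its change in bond order at the transition state, and H4-O3 has made 32% of its change in bond order. Around H6, B6-H6 has made 48% of its change in bond order, and H6-C2 has made 45% of its change in bond order. Over the whole set, the four forming and breaking bonds have made 39% of their change in bond order on average, and the calculation assigns a synchronicity of 0.88 at the transition state. The blind forecast that the transition state would be early holds: this is an early transition state.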